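Let us put the fork on the board. We have a ring of four carbon atoms with a ketone in it, a ring double bond, and a carbon that bears a methoxy group and a furan ring: `CO[C@:2]1(c2ccoc2)[CH:9]=[CH:3][C:1]1=O`. For the second path the same ring is drawn with the opposite mark at C2: `CO[C@@:2]1(c2ccoc2)[CH:9]=[CH:3][C:1]1=O`. The two drawings are mirror images, and either enantiomer can take either path. Let us follow the atoms round the ring. The carbonyl carbon C1 is joined to C2 and to C3, and C3 is doubly bonded to C9, which closes back on C2.

Now the two openings, which go by the names Z-alkene path and E-alkene path. On the board they read `CO[C@:2]1(c2ccoc2)[CH:9]=[CH:3][C:1]1=O>>CO/[C:2](c1ccoc1)=[CH:9]\[CH:3]=[C:1]=O` and `CO[C@@:2]1(c2ccoc2)[CH:9]=[CH:3][C:1]1=O>>CO/[C:2](c1ccoc1)=[CH:9]/[CH:3]=[C:1]=O`.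

We walk through the bond changes, and the list is the same for both. C1-C2 breaks. C1-C3 rises to a double bond, and this gives the ketene at the end of the new chain. C9-C2 rises to a double bond too, and C3-C9 drops to a single bond. The chain now runs from C2 through C9 and C3 to C1 and its oxygen. What differs between the paths is the geometry of the new double bond between C2 and C9.

That leaves us with some open questions. Where along each path does the saddle point stand? How high is each barrier, counted from the reactant? Does the geometry of the new double bond show up in the reaction energy, or in the charges at the transition state?

We need our terms for the bonds and charges: bond orders are Wiberg bond orders in the IAO basis and charges are IAO charges, at B3LYP-D3(BJ)/def2-SVP. Taking the position of the saddle point on each opening, the transition state is central in both paths.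

Now we turn to the energies. For everything that comes next, the level is ωB97M-V/def2-TZVP//B3LYP-D3(BJ)/def2-SVP in the gas phase, the energies are given in electronic energy and a barrier is counted from the reactant at its lowest located minimum, unless something else is named. With both openings measured in this way, going from the E-alkene path to the Z-alkene path raises the barrier in electronic energy above the reactant at its lowest located minimum at ωB97M-V/def2-TZVP//B3LYP-D3(BJ)/def2-SVP in the gas phase by 7.0 kcal/mol, from 26.7 kcal/mol to 33.7 kcal/mol. As for the verdict, the E-alkene path is favoured over the Z-alkene path, of the paths computed.

We move along to the two products. Setting them side by side, the reaction energy in electronic energy between the reactant and the product, each at its lowest located minimum at ωB97M-V/def2-TZVP//B3LYP-D3(BJ)/def2-SVP in the gas phase on the Z-alkene path, -7.6 kcal/mol, is lower than that on the E-alkene path, -6.1 kcal/mol.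

Then we go back to the transition states themselves. The two atoms of the breaking bond are C1 and C2, and we ask what each carries at the saddle point on the two paths. Here the two paths are about the same in the charge on C1 and the charge on C2, all at the transition state.

One more look at the barriers remains, this time at the level that produced the geometries. There the barrier in electronic energy above the reactant at its lowest located minimum at B3LYP-D3(BJ)/def2-SVP in the gas phase on the E-alkene path, 21.2 kcal/mol, is lower than that on the Z-alkene path, 27.0 kcal/mol.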